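The forecaster could see the structures, the bonds that change, the level and the medium. It could see no number from the calculation. I start from the same place, with the drawing alone, and I commit to each reading before moving on.

The reactant is `COC(=O)O[C:8]1=[CH:3][C@H:6]2CC[C@@H:5]1[C:7]2=[O:4]`. I read it atom by atom. C8 carries the oxygen of the methyl carbonate group. C8 has a double bond to C3. C3 is joined to C6, a bridgehead carbon. C8 is also joined to C5, the other bridgehead carbon. Two methylene carbons link C5 and C6. That closes a six-membered ring of C8, C3, C6, the two methylene carbons and C5. C7 is the carbonyl carbon, and it spans the ring from C5 to C6 as a one-carbon bridge. O4 is its oxygen.

Now, what must change. C6-C7 breaks. C5-C7 breaks. C7 and O4 leave as carbon monoxide, `[C-]#[O+]`, and C7-O4 rises to a triple bond. C6-C3 rises to a double bond. C8-C5 rises to a double bond. C3-C8 drops to a single bond. The six-membered ring stays, and it ends as the diene `COC(=O)O[C:8]1=[CH:5]CC[CH:6]=[CH:3]1`, with the carbonate group still on C8.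

I retell the forecaster's reasoning next. It reasoned that two strong carbon-carbon single bonds must stretch at once. It expected a central transition state on that account.

The forecaster reasoned that the oxygen substituent on C8 should donate electrons to the alkene beside C5. That donation should slightly loosen the bond on the C5 side. The forecaster expected C5-C7 to be a little longer than C6-C7. It thought orbital symmetry should keep the gap between them small. It guessed a length for each of the two bonds from this.

The forecaster reasoned that a bridged ketone with one remaining alkene should lose carbon monoxide on moderate heating. It guessed one figure for the barrier from that.

I turn to the calculation, and I need one convention for the energies: energies are given in electronic energy at B3LYP-D3(BJ)/def2-SVP in the gas phase, unless something else is named, and a barrier is counted from the reactant at its lowest located minimum. How high is the climb? The calculation gives a 33.9 kcal/mol barrier in electronic energy above the reactant at its lowest located minimum at B3LYP-D3(BJ)/def2-SVP in the gas phase. The blind forecast of 35.0 kcal/mol for the barrier in electronic energy above the reactant at its lowest located minimum at B3LYP-D3(BJ)/def2-SVP in the gas phase came out 1.1 kcal/mol too high, which counts as a hit. For the step as a whole I take a reaction energy of 10.2 kcal/mol in electronic energy between the separate, relaxed molecules of the two sides at B3LYP-D3(BJ)/def2-SVP in the gas phase.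

Now the geometry. I begin with the two bonds to C7 in the optimised reactant, which has a C6-C7 distance of 1.55 Å at the reactant end of the path and a C5-C7 distance of 1.55 Å. Moving along the path, I reach a C6-C7 distance of 2.10 Å at the transition state. The forecast of 2.10 Å for C6-C7 came out exactly right, which counts as a hit. The other breaking bond stands at a C5-C7 distance of 2.11 Å. The forecast of 2.18 Å for C5-C7 came out 0.07 Å too long, which counts as a hit.

Lengths alone leave the electrons untold, and one more convention comes in here: bond orders are Wiberg bond orders in the IAO basis and charges are IAO charges. The bond order of C6-C7 at the transition state, 0.40, and that of C5-C7, 0.40, are about the same. Around the ring the calculation has C6-C3 with a bond order of 1.38 at the transition state, C8-C5 with a bond order of 1.35 and C3-C8 with a bond order of 1.38. The departing carbonyl unit shows C7-O4 with a bond order of 2.23.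

I look at the charges next, each atom at both ends. C7 shows a charge of 0.40 e on C7 at the reactant end of the path and a charge of 0.19 e on C7 at the transition state. The bridgehead C6 shows a charge of -0.16 e on C6 at the reactant end of the path and a charge of -0.11 e on C6 at the transition state. The bridgehead C5 shows a charge of -0.18 e on C5 at the reactant end of the path and a charge of -0.14 e on C5 at the transition state.

What does the path look like as a whole? The path has a single stage. Along the path C5-C7 and C6-C7 change together. How far have the two breaking bonds come at the top? On average the two breaking bonds stand at 57% of their change in bond order at the transition state. The blind forecast that the transition state would be central holds: this is a central transition state.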